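Notes on one step, with the drawing in front of me: `[C@@]123CC[C@@H](C)[C@]([C@@H]2C(/C(=C/c2ccco2)C3)=O)([C@H](O)C[C@@]([CH:2]=[CH2:6])([C@@H](O)[C@@H]1C)C)C.[O-:7][N+:1]#[C:4]C1CCCCC1>>[C@]123[C@@H](C(=O)/C(=C/c4occc4)C3)[C@](C)([C@H](O)C[C@@](C)([C@H:2]3[CH2:6][C:4](=[N:1][O:7]3)C3CCCCC3)[C@H]([C@@H]1C)O)[C@@H](CC2)C`. On the left the substrate carries a vinyl group, with C2 as its inner carbon and C6 as its terminal methylene. That vinyl group stands on a ring carbon that also bears a methyl group. The furan ring, the ketone and both hydroxyl groups appear unchanged on the right. The other partner is the cyclohexyl nitrile oxide: C4 bears the cyclohexyl ring and is triple-bonded to N1, and N1 is bonded to O7, with a formal plus on N1 and a formal minus on O7. On the right C6-C4 and C2-O7 are new bonds. C6-C2 becomes single, and C4 and N1 share a double bond. The product holds a new five-membered ring with one nitrogen and one oxygen in it.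

As drawn, the step is a cycloaddition of a nitrile oxide to a terminal alkene.

The forecaster saw the structures, the bonds that change, the method and what was asked, and no number. The forecaster reasoned that with only an alkyl substituent on the alkene no strong donor or acceptor effect should lower the barrier. It reasoned that the addition should resemble that of a simple nitrile oxide to a monosubstituted alkene. The forecaster thought that the quaternary ring carbon beside C2 would add some resistance on the oxygen side. The forecaster judged that the small oxygen would limit that penalty. The forecaster concluded that the barrier should stay near that of such a simple addition. The forecaster expected C6-C4 to be the shorter of the two forming bonds at the saddle point. It reasoned that C2-O7 should be the longer one and that the ring system at C2 should stretch it further.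

Now the calculation. The neural network potential OrbMol v2 yielded both energies and geometries. The potential approximates ωB97M-V/def2-TZVPD. A small network taught on like steps at the potential's target DFT level corrected geometries and energies alike. Counting starts at the two partners' complex, with gas-phase electronic energy.

The computation finds a barrier that comes to 22.8 kcal/mol. The blind forecast of 16.0 kcal/mol for the barrier came out 6.8 kcal/mol too low. For the step overall there is a -42.0 kcal/mol reaction energy between the path's two minima. Only one starting arrangement and conformer of the partners was followed.

Now the bonds. GFN2-xTB yielded both the charges and the Wiberg bond orders. Inside the partners there is C6-C2 with a bond order of 1.69 at the saddle point, with C4-N1 with a bond order of 2.10 and N1-O7 with a bond order of 1.33. Between the partners come C6-C4 with a bond order of 0.28 and C2-O7 with a bond order of 0.17.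

On to the lengths, carbon side. The product has C6-C4 measuring 1.50 Å at the path's end, and the optimised saddle point shows C6-C4 measuring 2.14 Å at the saddle point. The forecast of 2.22 Å for C6-C4 was 0.08 Å too long.

The oxygen side shows a C2-O7 distance of 1.45 Å at the path's end, against C2-O7 measuring 2.40 Å at the transition state. The guess of 2.40 Å for C2-O7 came out right to the printed digit.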